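Two neighbouring carbons carry the reacting groups in `C[C:6](C)([OH:2])[C:3](=O)[O:1]O>>C[C:6](C)([O:1]O)[C:3](=O)[OH:2]`. C6 bears two methyl groups and the hydroxyl oxygen O2. C3 is the carbonyl carbon of a peroxy acid group, joined to C6 and to O1, and O1 in turn bears a hydroxyl group. No hydrogen sits on C6 or C3. The bonds that change in this step: two carbon-oxygen bonds form and two carbon-oxygen bonds break; the members of its class, steps that start from one molecule, drawn from two public data sets and recomputed here, share this pattern. Membership goes by the changing bonds and by which of them share an atom, not by what else the molecule bears; the largest member has 9 non-hydrogen atoms.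

Which atoms exchange partners? The two oxygens trade carbons: C6-O2 breaks and C3-O1 breaks, while C6-O1 forms and C3-O2 forms. Each oxygen keeps what it carries, O2 its hydrogen and O1 its hydroxyl group.

Where do these changes meet? C6, O2, C3 and O1 are the reacting atoms, and at the saddle point they form a ring of four atoms.

What is new in the product, `C[C:6](C)([O:1]O)[C:3](=O)[OH:2]`? C6 now bears a hydroperoxy group through O1, and C3 now bears the hydroxyl oxygen O2 beside its carbonyl oxygen, which makes a carboxylic acid group.

Both barriers are electronic energies in the gas phase, counted from the minimum at the reactant end of the path, on geometries from B3LYP-D3(BJ)/def2-SVP.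

67.3 kcal/mol at B3LYP-D3(BJ)/def2-SVP, 69.5 kcal/mol at ωB97M-V/def2-TZVP: this step's barrier moves by +2.2 kcal/mol between the two. The class's own record, 127 steps computed alike: a median move of +3.4 kcal/mol, eight of ten from +0.9 kcal/mol to +5.3 kcal/mol: this step lies inside that span. With the median of the class added, the barrier at B3LYP-D3(BJ)/def2-SVP met the one at ωB97M-V/def2-TZVP within 2.5 kcal/mol in eight of ten or more of the counted steps; the same sum and allowance serve for a next step computed alike. This step itself: 67.3 kcal/mol at B3LYP-D3(BJ)/def2-SVP against 69.5 kcal/mol at ωB97M-V/def2-TZVP, 2.2 kcal/mol apart; with the median added 70.7 kcal/mol, 1.2 kcal/mol apart: within the allowance. The 127 steps counted include this step.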